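Two new bonds have to be made in `[CH:9]#[N+:2][CH2-:7].C[C:8](C)=[CH:5]C1CCC1>>C[C:8]1(C)[CH2:7][N:2]=[CH:9][C@H:5]1C1CCC1`: C9-C5 and C7-C8 both form. No bond is drawn as breaking outright, while C5-C8 drops to a single bond and N2-C9 drops from a triple to a double bond. The product carries a new five-membered ring, and the four-membered ring of the alkene stays as drawn. The step drawn here, read from left to right, is a 1,3-dipolar cycloaddition of a nitrile ylide to an alkene.

Before I plan a reaction around a quoted barrier, I ask what that figure stands for. How high is this barrier? Which kind of energy does it count, and where does the count begin?

To fix the terms, here the level is ωB97M-V/def2-TZVP//B3LYP-D3(BJ)/def2-SVP in the gas phase, energies are told in electronic energy and a barrier is measured from the separated molecules, save where something else is named. For the bare electronic energy, the calculation finds a barrier of 10.9 kcal/mol in electronic energy above the separated molecules at ωB97M-V/def2-TZVP//B3LYP-D3(BJ)/def2-SVP in the gas phase. With zero-point energy included, the same saddle point stands at a barrier of 12.2 kcal/mol in electronic energy with zero-point energy above the separated molecules at ωB97M-V/def2-TZVP//B3LYP-D3(BJ)/def2-SVP in the gas phase. The enthalpy of activation is the heat content of the saddle point minus the heat content of the starting molecules. On that scale the step has a barrier of 11.5 kcal/mol in enthalpy above the separated molecules at ωB97M-V/def2-TZVP//B3LYP-D3(BJ)/def2-SVP in the gas phase. Turning to free energy, the calculation has a barrier of 24.6 kcal/mol in free energy (harmonic, 1 atm) above the separated molecules at ωB97M-V/def2-TZVP//B3LYP-D3(BJ)/def2-SVP in the gas phase. With the low modes treated after Grimme, the figure is a barrier of 24.8 kcal/mol in free energy (low modes after Grimme, 1 atm) above the separated molecules at ωB97M-V/def2-TZVP//B3LYP-D3(BJ)/def2-SVP in the gas phase. A change of standard state brings a barrier of 22.7 kcal/mol in free energy (harmonic, 1 M) above the separated molecules at ωB97M-V/def2-TZVP//B3LYP-D3(BJ)/def2-SVP in the gas phase. The same change with the Grimme treatment brings a barrier of 22.9 kcal/mol in free energy (low modes after Grimme, 1 M) above the separated molecules at ωB97M-V/def2-TZVP//B3LYP-D3(BJ)/def2-SVP in the gas phase.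

So far every count has begun at the separated molecules. The two partners also form a complex, and that minimum is a second place to start. From there the calculation finds a barrier of 14.8 kcal/mol in electronic energy above the complex of the two partners at ωB97M-V/def2-TZVP//B3LYP-D3(BJ)/def2-SVP in the gas phase. The free energy on this count comes to a barrier of 19.0 kcal/mol in free energy (harmonic, 1 M) above the complex of the two partners at ωB97M-V/def2-TZVP//B3LYP-D3(BJ)/def2-SVP in the gas phase. The gap between the two zeros can also be read at the level used for the geometry. Counted from the complex of the two partners the barrier in electronic energy at B3LYP-D3(BJ)/def2-SVP in the gas phase is 4.9 kcal/mol higher than counted from the separated molecules. The depth of the complex is no sharp number here: in a double-zeta basis close partners borrow each other's basis functions, and that lowers both the complex and the transition state by a few kcal/mol against the separated molecules.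

Where does the step lead? The step has a -62.3 kcal/mol reaction energy in electronic energy between the minima at the two ends of the path at B3LYP-D3(BJ)/def2-SVP in the gas phase. The path shows a -70.8 kcal/mol reaction energy in electronic energy between the minima at the two ends of the path at ωB97M-V/def2-TZVP//B3LYP-D3(BJ)/def2-SVP in the gas phase.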